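`c1coc([C:5](COC/[CH:6]=[CH:3]/[CH:4]=[CH2:1])=[CH2:8])c1`

Start with what sits on the atoms that will react. C5 carries a furan ring and the ether chain, and it is double-bonded to C8, a bare methylene end. The ether chain, two methylene groups with an oxygen between them, runs across to C6. C6 opens a four-carbon stretch, C6, C3, C4 and C1, with double bonds at C3-C6 and C1-C4 and a methylene end at C1. The step as drawn is `c1coc([C:5](COC/[CH:6]=[CH:3]/[CH:4]=[CH2:1])=[CH2:8])c1>>c1coc([C@:5]23COC[C@@H:6]2[CH:3]=[CH:4][CH2:1][CH2:8]3)c1`.

As drawn, from left to right, this step is an intramolecular Diels-Alder reaction.

Two bonds form, C1-C8 and C6-C5. C4-C3 rises to a double bond, while C1-C4, C3-C6 and C8-C5 each drop to a single bond. The drawn product holds a six-membered carbon ring fused to a five-membered ring that contains the oxygen.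

The forecaster reasoned that closing C1-C8 would leave an allylic stretch over C4, C3 and C6 and a centre at C5 stabilised by the furan ring, whereas closing C6-C5 would leave an unstabilised primary end at C8. C1-C8 should therefore change first, with C6-C5 trailing because C5 would become quaternary. Both bonds should still form in one passage over a single saddle, with no intermediate. The forecaster argued that the ether chain would be too flexible to force an early saddle, so the transition state should sit near the middle of the path. The forecaster reasoned that neither the diene nor the alkene had an activating group, and it guessed its barrier from that.

Now for the calculation. Energies are given in electronic energy at B3LYP-D3(BJ)/def2-SVP in the gas phase, unless something else is named, and a barrier is counted from the minimum at the reactant end of the path. Charges are IAO charges and bond orders are Wiberg bond orders in the IAO basis. For the atom pairs C1-C8 and C6-C5, 1% into the stretch of the path in which the bonds change, the electronic energy at B3LYP-D3(BJ)/def2-SVP in the gas phase stands at 8.4 kcal/mol above the minimum at the reactant end of the path; C1-C8 is 2.76 Å long (bond order 0.07), C6-C5 is 2.65 Å long (0.04).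

Where does the transition state lie? The transition state comes at 44% of the stretch of the path in which the bonds change. The blind forecast that the transition state would be central does not hold: judged by how far the bond changes have come, the transition state is early.

How high is the saddle? The calculation puts the climb at a barrier of 17.4 kcal/mol in electronic energy above the minimum at the reactant end of the path at B3LYP-D3(BJ)/def2-SVP in the gas phase. Beside it stands a barrier of 22.0 kcal/mol in electronic energy above the minimum at the reactant end of the path at ωB97M-V/def2-TZVP//B3LYP-D3(BJ)/def2-SVP in the gas phase. On the height of the climb, the blind forecast of 24.0 kcal/mol for the barrier in electronic energy above the minimum at the reactant end of the path at B3LYP-D3(BJ)/def2-SVP in the gas phase lies 6.6 kcal/mol over the calculated value.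

Do the bonds change in a single run or in separate parts? The blind forecast that the path would run in one stage holds: along the path the bonds change in one stage.

Which of the two new bonds changes first? The forecast that C1-C8 would change before C6-C5 along the path has the numbers leaning in its favour: C6-C5 is the shorter at the start of the stretch, but the bond orders and the later lengths put C1-C8 ahead, though not by enough on every measure for a firm call.

Back at C1-C8 and C6-C5, 73% into the stretch of the path in which the bonds change, the electronic energy at B3LYP-D3(BJ)/def2-SVP in the gas phase stands at 2.4 kcal/mol above the minimum at the reactant end of the path; C1-C8 is 1.79 Å long (bond order 0.87), C6-C5 is 2.05 Å long (0.61).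

The point at 73% of that stretch is not the path's end: its energy stands 30.7 kcal/mol above the minimum at the product end of the path. The step comes out with a reaction energy of -28.3 kcal/mol in electronic energy between the minima at the two ends of the path at B3LYP-D3(BJ)/def2-SVP in the gas phase.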